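A: Begin with the groups on the reacting atoms, in the step as drawn: `CC(O[C@@H](CC)C[N:1]1CCC(CC1)c1ccccc1)=O.[CH3:9][Br:6]>>CC[C@@H](C[N@+:1]1([CH3:9])CC[C@H](c2ccccc2)CC1)OC(C)=O.[Br-:6]`. N1 is a ring nitrogen with three carbon neighbours: two ring methylene groups and a side-chain methylene. The carbon next to that side-chain methylene bears an ester group and an ethyl group. C9 is a methyl carbon bearing Br6 and three hydrogens.

B: And the ring itself?

A: It has six atoms, and one ring carbon bears a phenyl group.

B: Which bonds change?

A: N1-C9 forms and C9-Br6 breaks. In the product N1 bears four carbons and a positive charge, and Br6 is a bromide anion. What happens here is a substitution of halide by a tertiary amine.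

B: What would one expect from these structures?

A: The forecaster reasoned that a trialkyl nitrogen would be a strong nucleophile toward a methyl carbon. The forecaster judged that bromide would be a good leaving group. The forecaster thought the effects of the ester group would roughly cancel, and the phenyl group should do little. Charge should separate between the two neutral partners, so the forecaster expected that separation to add to the barrier.

B: And the geometry?

A: The forecaster expected considerable stretching of C9-Br6 at the transition state. N1-C9 should stand well longer there than in the product.

B: So what does the saddle point look like?

A: The optimised structure has 1.99 Å for N1-C9 and 2.45 Å for C9-Br6 in the transition state. For the forming bond, the guess of 2.10 Å for N1-C9 proved 0.11 Å too long. The forecast of 2.50 Å for C9-Br6 turned out 0.05 Å too long.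

B: And the same two bonds away from the saddle point?

A: The computation shows C9-Br6 measuring 1.94 Å at the reactant end of the path and N1-C9 at 1.51 Å at the end of the path.

B: What of the three reacting atoms?

A: N1, C9 and Br6 make an angle N1-C9-Br6 of 179° in the transition structure.

B: How far has each bond changed there?

A: GFN2-xTB provided both the charges and the Wiberg bond orders. The saddle point carries an N1-C9 bond order of 0.36 in the transition structure and a C9-Br6 bond order of 0.58.

B: Then how high is the step?

A: Numbers mean gas-phase electronic energy, measured from the partners' complex, except where stated. The origin of both energies and geometries is OrbMol v2, a neural network potential. This step has a barrier that comes to 25.8 kcal/mol. The blind guess of 18.0 kcal/mol for the barrier turned out 7.8 kcal/mol too low. The path was traced from one initial conformer. The potential approximates ωB97M-V/def2-TZVPD.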